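`CO[C@@H:2]1[CH2:4][C:9](C(F)(F)F)=[N:7]1>>CO/[CH:2]=[N:7]\[C:9](C(F)(F)F)=[CH2:4]`

`FC(F)(F)[C:9]1=[N:7][C@H:2](F)[CH2:4]1>>FC(F)(F)[C:9](=[CH2:4])/[N:7]=[CH:2]\F`

Read from left to right, both reactions drawn here are of one class: each is a four-electron ring opening of a 1-azetine.

The single change between the two structures is the group on C2: the methoxy member has a methoxy group there, joined through its oxygen, and the fluoro member has a fluorine atom. Everything else in the two drawings is shared. Each reactant is a four-membered ring of three carbons and one nitrogen. Going round the ring, the atoms are C2, C4, C9 and N7, and N7 is bonded back to C2. C2 also holds one hydrogen, C4 is a methylene, and C9 carries a trifluoromethyl group and is double-bonded to N7. One bond breaks, C4-C2, and that opens the ring. C4-C9 rises to a double bond, N7-C2 rises to a double bond, and C9-N7 drops to a single bond. The changed group sits directly on C2, a reacting atom that loses its bond to C4. The products are open chains: a terminal methylene C4 on C9, which keeps its trifluoromethyl group and is bonded to N7, and N7 joined to C2, which keeps its hydrogen and its methoxy group or fluorine.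

No lower barrier is named where the two lie within 1.0 kcal/mol; one set of geometries, from B3LYP-D3(BJ)/def2-SVP, serves both levels; the zero of both barriers is the reactant at its lowest located minimum; every barrier below is an electronic energy in the gas phase.

At B3LYP/def2-SVP the calculation gives 35.5 kcal/mol for the methoxy member and 41.6 kcal/mol for the fluoro member; the methoxy member's is the lower by 6.1 kcal/mol.

At B3LYP-D3(BJ)/def2-SVP, the methoxy member has a barrier of 33.8 kcal/mol and the fluoro member one of 41.2 kcal/mol: the methoxy member has the lower barrier, by 7.4 kcal/mol.

Set against B3LYP/def2-SVP, B3LYP-D3(BJ)/def2-SVP moves the methoxy member's barrier by -1.7 kcal/mol and the fluoro member's by -0.4 kcal/mol; the fluoro member's barrier less the methoxy member's makes a gap of +6.1 kcal/mol before the change and of +7.4 kcal/mol after, a move of 1.3 kcal/mol.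

Taking the counted pairs of the class together, 399 pairs of 336 reactions, the sizes of the moves have these medians: 0.3 kcal/mol for a barrier, 0.2 kcal/mol for a gap; for eight of ten gaps the move is 0.8 kcal/mol or less; counted over the 266 pairs whose gap is called at B3LYP/def2-SVP: the same order at B3LYP-D3(BJ)/def2-SVP in 254, the other order in none, too close to call in 12; the count takes in this pair too.

With a further pair of the class in view, take the gap at B3LYP/def2-SVP as the estimate of the gap at B3LYP-D3(BJ)/def2-SVP, usually to within 0.8 kcal/mol; the barriers themselves move somewhat further: 0.3 kcal/mol in the median against 0.2 kcal/mol, less than twice as far; what is counted is what the change of level does to a pair's gap, not the error of either level.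

For this pair the gap's move is 1.3 kcal/mol: beyond the 0.8 kcal/mol that covers eight cases of ten; and the order stands: the lower barrier is the methoxy member's at B3LYP/def2-SVP and at B3LYP-D3(BJ)/def2-SVP.

How often such an estimate holds was counted on some computed cases of the class; for further cases it may hold less often.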